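When people quote "the barrier" of a step, which number do they mean?

Let us work through one case, beginning with the bonds in `Fc1cc(F)cc(/[CH:6]=[CH:9]/[CH2:5][N:3]=[N+:2]=[N-:8])c1>>Fc1cc(F)cc([C@@H:6]([N:8]=[N+:2]=[N-:3])[CH:9]=[CH2:5])c1`: N8-C6 forms and N3-C5 breaks. Read the left side. The azide chain is attached to C5 through N3, with N2 in the middle and N8 as its terminal nitrogen. C5 is joined to C9, and C9 is double-bonded to C6, which carries the difluorophenyl ring. On the right side the chain is attached to C6 through N8, and N3 is the terminal nitrogen. C5-C9 rises to a double bond, and C9-C6 drops to a single bond. C6 also becomes a stereocentre, as drawn.

The step drawn here, read from left to right, is a [3,3]-sigmatropic shift of an allylic azide (Winstein rearrangement).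

The drawing gives us no energy for the saddle point between these two structures, and that leaves questions open. How high does it stand above the reactant? Does that figure move when the level of theory changes, or when a solvent continuum surrounds the molecule? Where does the step end in energy?

A barrier is a difference of two energies, so we must fix what is being compared before quoting one. Unless something else is named, an energy here is an electronic energy at ωB97M-V/def2-TZVP on geometries from B3LYP-D3(BJ)/def2-SVP in the gas phase, and a barrier is counted from the reactant at its lowest located minimum. On those terms, the calculation gives a 28.3 kcal/mol barrier in electronic energy above the reactant at its lowest located minimum at ωB97M-V/def2-TZVP//B3LYP-D3(BJ)/def2-SVP in the gas phase.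

That is one correct answer, and the same saddle point has several. Now change one thing at a time, beginning with the method that supplies the energy. Keeping the structures of the saddle point and of the minima on both sides as B3LYP-D3(BJ)/def2-SVP gave them, the barrier in electronic energy above the reactant at its lowest located minimum in the gas phase is 25.8 kcal/mol at B3LYP-D3(BJ)/def2-SVP, 25.8 kcal/mol at B3LYP/6-31G(d), 28.9 kcal/mol at M06-2X/6-31G(d), 27.1 kcal/mol at PBE0-D3(BJ)/def2-TZVP and 28.3 kcal/mol at ωB97M-V/def2-TZVP.

Each of those figures can also be read against the level that produced the geometries. Going through them in turn, in electronic energy in the gas phase, the change from B3LYP-D3(BJ)/def2-SVP to B3LYP/6-31G(d)//B3LYP-D3(BJ)/def2-SVP moves the barrier, counted from the reactant at its lowest located minimum, by 0.0 kcal/mol, which counts as about the same. Next, in electronic energy in the gas phase, the change from B3LYP-D3(BJ)/def2-SVP to M06-2X/6-31G(d)//B3LYP-D3(BJ)/def2-SVP raises the barrier, counted from the reactant at its lowest located minimum, by 3.1 kcal/mol. Then, in electronic energy in the gas phase, the change from B3LYP-D3(BJ)/def2-SVP to PBE0-D3(BJ)/def2-TZVP//B3LYP-D3(BJ)/def2-SVP raises the barrier, counted from the reactant at its lowest located minimum, by 1.3 kcal/mol.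

The medium comes last. What happens to the barrier once a continuum stands in for a solvent? With one treatment, going from the gas phase to a conductor-like polarizable continuum model of acetonitrile at B3LYP-D3(BJ)/def2-SVP, in electronic energy, lowers the barrier, counted from the reactant at its lowest located minimum, by 1.9 kcal/mol. With a second, going from the gas phase to the SMD (solvation model based on density) continuum model of acetonitrile at B3LYP-D3(BJ)/def2-SVP, in electronic energy, lowers the barrier, counted from the reactant at its lowest located minimum, by 2.0 kcal/mol. For the other solvent, going from the gas phase to the SMD (solvation model based on density) continuum model of toluene at B3LYP-D3(BJ)/def2-SVP, in electronic energy, moves the barrier, counted from the reactant at its lowest located minimum, by 0.7 kcal/mol, which counts as about the same.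

Finally, where does the step lead? The step shows a reaction energy in electronic energy between the minima at the two ends of the path at B3LYP-D3(BJ)/def2-SVP in the gas phase that comes to 4.2 kcal/mol. The calculation also finds a reaction energy in electronic energy between the minima at the two ends of the path at ωB97M-V/def2-TZVP//B3LYP-D3(BJ)/def2-SVP in the gas phase that comes to 2.4 kcal/mol.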